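`CC[O:3][C@:2]1(COC(C)=O)[N:9]=[N:8]1`

Two bonds claim our attention on this board, C2-N9 and C2-N8, and here is the step that holds them: `CC[O:3][C@:2]1(COC(C)=O)[N:9]=[N:8]1>>CC[O:3][C:2]COC(C)=O.[N:9]#[N:8]`. Both break, and no pair of separate atoms gets joined. Let us read the left side slowly. It holds a three-membered ring of one carbon and two nitrogens. Those two nitrogens, N8 and N9, are drawn with a double bond between them. The ring carbon, C2, also carries two groups outside the ring: the ethoxy group, attached through O3, and a methylene that bears an acetate ester. On the right, N9-N8 is drawn as a triple bond in a separate molecule, and C2 keeps its two groups, with O3 still attached. The step drawn here, read from left to right, is a loss of dinitrogen from a diazirine to a carbene.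

Now, what do we want to ask of the calculation? How high is the climb from the ring to the saddle point? And when one of us says "the barrier" of this saddle point, which number is meant, given that the same point can be quoted as several numbers, all correct? Before we quote anything we fix our terms: the setting, unless another is named: electronic energy, ωB97M-V/def2-TZVP//B3LYP-D3(BJ)/def2-SVP, the gas phase; a barrier is measured from the reactant at its lowest located minimum. The step on the board carries a barrier of 28.9 kcal/mol in electronic energy above the reactant at its lowest located minimum at ωB97M-V/def2-TZVP//B3LYP-D3(BJ)/def2-SVP in the gas phase.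

Let us now hold the structures still and vary the method that puts an energy on them. What does each level say for this same saddle point? With the saddle point and the minima on both sides kept as optimised at B3LYP-D3(BJ)/def2-SVP, the barrier in electronic energy above the reactant at its lowest located minimum in the gas phase comes to 25.9 kcal/mol at B3LYP-D3(BJ)/def2-SVP, 31.8 kcal/mol at M06-2X/6-311+G(d,p), 32.1 kcal/mol at PBE0-D3(BJ)/def2-SVP, 28.8 kcal/mol at PBE0-D3(BJ)/def2-TZVP and 28.9 kcal/mol at ωB97M-V/def2-TZVP. Next we ask how far each one stands from the level that gave us the geometries. For the first comparison, with B3LYP-D3(BJ)/def2-SVP as the reference, M06-2X/6-311+G(d,p)//B3LYP-D3(BJ)/def2-SVP gives a barrier, counted from the reactant at its lowest located minimum, that is 5.9 kcal/mol higher, in electronic energy in the gas phase. Moving along the board, with B3LYP-D3(BJ)/def2-SVP as the reference, PBE0-D3(BJ)/def2-SVP//B3LYP-D3(BJ)/def2-SVP gives a barrier, counted from the reactant at its lowest located minimum, that is 6.2 kcal/mol higher, in electronic energy in the gas phase. And for the third comparison, with B3LYP-D3(BJ)/def2-SVP as the reference, PBE0-D3(BJ)/def2-TZVP//B3LYP-D3(BJ)/def2-SVP gives a barrier, counted from the reactant at its lowest located minimum, that is 2.9 kcal/mol higher, in electronic energy in the gas phase.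

Where does the step lead, once the two nitrogens have left C2? The calculation gives a reaction energy of -3.1 kcal/mol in electronic energy between the minima at the two ends of the path at ωB97M-V/def2-TZVP//B3LYP-D3(BJ)/def2-SVP in the gas phase. It also gives a reaction energy of 0.4 kcal/mol in electronic energy between the minima at the two ends of the path at B3LYP-D3(BJ)/def2-SVP in the gas phase.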